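`[Rh+2:3]<-1<-2<-3<-4([O:4]C(C(C)(C)C)=[O:5])(<-[n:6]5cn6c(cc5-c5[cH:1]/c(c7ccccc7o5)=N\O)ccc6)<-[c]5(C)[c]4([c]3([c]2(C)[c-]51C)C)C`

The organic partner is a benzopyran oxime joined to a fused pyrrole and pyrimidine, and it sits on rhodium through the pyrimidine nitrogen N6. Here is the step, from the rhodium pivalate complex onward: `[Rh+2:3]<-1<-2<-3<-4([O:4]C(C(C)(C)C)=[O:5])(<-[n:6]5cn6c(cc5-c5[cH:1]/c(c7ccccc7o5)=N\O)ccc6)<-[c]5(C)[c]4([c]3([c]2(C)[c-]51C)C)C>>[Rh+2:3]<-1<-2<-3<-4<-5(<-[c-]6([c]2(C)[c]5(C)[c]3(C)[c]64C)C)(<-[O:4]=C([OH:5])C(C)(C)C)[c:1]2c(-c3[n:6]1cn1c(ccc1)c3)oc1c(cccc1)/c2=N/O`. As drawn, the step is a metalation of an aromatic carbon by rhodium, with the proton passed to a bound carboxylate. Arrows mark atoms through which ligands lend electrons to the metal, and arrows from neighbouring carbons stand together for one side-on hold. Both geometries and energies come from OrbMol v2 (a neural network potential).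

Reading the metal first: at the start Rh3 holds pentamethylcyclopentadienyl and pivalate. Pivalate reaches the metal through O4, with O5 left as an unattached carbonyl oxygen and a tertiary butyl group on the carboxylate carbon. N6 completes the set.

Now the ring that reacts. C1 is the benzopyran carbon carrying H1, and it lies between the carbon that bears the pyrimidine and the carbon that bears the oxime nitrogen. In the drawing Rh3-C1 and H1-O5 form while C1-H1 breaks. The new bond completes a five-membered ring made of Rh3, N6, C1 and the two carbons that link N6 to C1. O5 takes up H1, and the pivalate becomes pivalic acid, which stays on Rh3 through O4, now its carbonyl oxygen. The oxime and the benzo ring take no part in the bond changes.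

The drawing leaves the geometry open. How far is C1 from the metal before anything happens? At the start C1 is within reach of Rh3, a contact that is not drawn. At the transition state Rh3-C1 is 2.20 Å; it is 2.41 Å before the step and 2.07 Å after the step. How far has the hydrogen travelled at the saddle point? C1-H1 goes from 1.09 Å before the step to 1.31 Å in the transition structure. H1-O5 goes from 1.32 Å at the transition state to 0.99 Å after the step. Does it go in a line from C1 to O5? The angle C1-H1-O5 measures 174° in the transition state. Does the pivalate keep its grip on the metal through the move? At the transition state Rh3-O4 comes to 2.10 Å; it is 2.06 Å before the step and 2.17 Å after the step. What about the pyrimidine nitrogen? Rh3-N6 measures 2.12 Å in the transition structure, against 2.12 Å before the step and 2.11 Å after the step. And the angles around the metal? At the transition state the angle O4-Rh3-C1 comes to 96°. At the transition state the angle N6-Rh3-C1 is 77°, after the step 78°.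

Now the energies, with their conditions first. OrbMol v2 aims to copy ωB97M-V/def2-TZVPD; a small network trained at this level on like steps corrected the electronic energies. The electronic energies include no zero-point energy, and a hydrogen moves in this step. The complex is a singly charged cation, taken without a counterion. Counting starts at the starting form, in gas-phase electronic energy. The forward path meets a 6.1 kcal/mol barrier. The path was followed from one starting conformer. The second minimum sits 6.3 kcal/mol below the first. Opening the carboxylate chelate comes before this step and is not in the barrier. Just this step of the cycle was calculated.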